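`COCC[CH2:8][C:9](C)(C)[S@:5](C)=[O:3]`

A: Read the drawing first: `COCCC[C:9](C)([CH3:4])[S@:5](C)=[O:3]`. C9 carries S5, two methyl groups and a three-carbon chain that ends in a methoxy group. S5 carries O3 and a methyl group of its own.

B: Which hydrogens sit next to the reacting atoms?

A: Those on the carbons joined to C9. Two of these carbons concern us: C4, one of the methyl carbons, and C8, the first methylene carbon of the chain. The same molecule, labelled from the chain side, is `COCC[CH2:8][C:9](C)(C)[S@:5](C)=[O:3]`.

B: Set out the fork.

A: The methyl hydrogen path is `COCCC[C:9](C)([CH3:4])[S@:5](C)=[O:3]>>COCCC[C:9](C)=[CH2:4].C[S:5][OH:3]`. H4 moves from C4 to O3. H4-O3 forms, H4-C4 breaks, C9-S5 breaks, S5-O3 drops to a single bond, and C4-C9 rises to a double bond. The methylene hydrogen path is `COCC[CH2:8][C:9](C)(C)[S@:5](C)=[O:3]>>COCC[CH:8]=[C:9](C)C.C[S:5][OH:3]`. There H8 moves from C8 to O3. H8-O3 forms, H8-C8 breaks, C9-S5 breaks, S5-O3 drops to a single bond, and C8-C9 rises to a double bond.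

B: What separates the products?

A: Both paths release `CSO`. The alkenes are `C=C(C)CCCOC` and `COCCC=C(C)C`. The first has two carbon groups on its double bond, the second three.

B: What would one expect from the structures alone?

A: The forecaster reasoned that the chain on C8 would support the developing double bond and leave a more substituted alkene. It expected a cost as well from that chain sitting eclipsed against the two methyl groups on C9. The forecaster judged that the gain should outweigh the cost. The forecaster expected that the methylene hydrogen path would have the lower barrier. Unless the sentence names something else, read every energy as electronic energy at ωB97M-V/def2-TZVP on geometries from B3LYP-D3(BJ)/def2-SVP in the gas phase and every barrier as measured from the reactant at its lowest located minimum. On the barriers: the blind forecast that the methylene hydrogen path would have the lower barrier does not hold: the barrier in electronic energy above the reactant at its lowest located minimum at ωB97M-V/def2-TZVP//B3LYP-D3(BJ)/def2-SVP in the gas phase on the methylene hydrogen path, 35.8 kcal/mol, and that on the methyl hydrogen path, 36.3 kcal/mol, are about the same.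

B: Take the transition states. How far have the hydrogen's two bonds come on the methyl hydrogen path?

A: Bond orders are Wiberg bond orders in the IAO basis and charges are IAO charges, at B3LYP-D3(BJ)/def2-SVP. Here, H4-O3 has covered 47% of the way to its product bond order at the transition state of the methyl hydrogen path, and H4-C4 has covered 49% of the way to its product bond order. H4-C4 and H4-O3 are about equally far along at the transition state of the methyl hydrogen path.

B: And on the methylene hydrogen path?

A: There, H8-O3 has covered 49% of the way to its product bond order at the transition state of the methylene hydrogen path, and H8-C8 has covered 47% of the way to its product bond order. H8-O3 and H8-C8 are about equally far along at the transition state of the methylene hydrogen path. The transition state is central in both paths.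

B: How far apart do the two barriers lie?

A: The barrier in electronic energy above the reactant at its lowest located minimum at ωB97M-V/def2-TZVP//B3LYP-D3(BJ)/def2-SVP in the gas phase of the methyl hydrogen path and that of the methylene hydrogen path lie 0.5 kcal/mol apart, which counts as about the same. In the calculation, the methylene hydrogen path and the methyl hydrogen path lie too close to name a winner.

B: And the overall energy change on each side?

A: The reaction energy in electronic energy between the separate, relaxed molecules of the two sides at ωB97M-V/def2-TZVP//B3LYP-D3(BJ)/def2-SVP in the gas phase on the methylene hydrogen path, 18.6 kcal/mol, and that on the methyl hydrogen path, 18.4 kcal/mol, are about the same.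

B: Where do the two transition states part, then?

A: Begin with what they share: the two paths are about the same in the share of its change in bond order that C9-S5 has made, the charge on C9, the charge on S5 and the charge on O3, all at the transition state. At the atoms of the breaking carbon-hydrogen bond, the calculation has 0.23 e on H4 at the transition state of the methyl hydrogen path and -0.43 e on C4. Next to these stand 0.23 e on H8 at the transition state of the methylene hydrogen path and -0.27 e on C8.

B: One last check: what do the barriers look like at the level used for the geometries?

A: The barrier in electronic energy above the reactant at its lowest located minimum at B3LYP-D3(BJ)/def2-SVP in the gas phase on the methylene hydrogen path, 24.0 kcal/mol, is lower than that on the methyl hydrogen path, 26.3 kcal/mol.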